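How far along its path does the saddle point of this step lie, and where does it stand among the steps of its class? At the reactant end of the path, before any bond has started to change, the ring is still closed, and the step runs as drawn: `COC(=O)[C:6]1=[C:10](Br)[O:3][C:2](=[O:4])[C:7]1=[O:8]>>COC(=O)[C:6]([C:10](Br)=[O:3])=[C:7]=[O:8].[C-:2]#[O+:4]`. The step drawn here, read from left to right, is a loss of carbon monoxide from a furan-2,3-dione to an alpha-oxoketene.

Read the reactant atom by atom. Its ring holds five atoms: C6, C10, O3, C2 and C7, with C7 joined back to C6. C6 and C10 are linked by the one carbon-carbon double bond of the ring. O3 is the ring oxygen, bound to C10 on one side and to C2 on the other. C2 carries O4 as a carbonyl oxygen, and C7 carries O8 as a carbonyl oxygen. The two carbonyl carbons stand side by side in the ring, linked by C2-C7.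

The reacting atoms bear two groups. A bromine atom sits on C10, next to O3. A methyl ester group sits on C6, next to C7, attached through its own carbonyl carbon. C2 and C7 carry only their carbonyl oxygens and their ring neighbours.

Comparing the two sides gives the bond changes. Two bonds break, O3-C2 and C2-C7, and these are the two bonds that hold C2 in the ring. C2 leaves with O4 as carbon monoxide, `[C-:2]#[O+:4]`, and C2-O4 rises to a triple bond. As drawn, C2 carries a formal negative charge and O4 a formal positive charge in that small molecule. O3 stays on C10, and O3-C10 rises to a double bond. C10 keeps its bromine and becomes the carbon of an acyl bromide. C6-C10 drops to a single bond, and C7-C6 rises to a double bond. C6, C7 and O8 then make up the ketene unit of `COC(=O)[C:6](=[C:7]=[O:8])[C:10](=[O:3])Br`, an open chain. In this product C6 bears three carbons: that of the methyl ester group, C10 of the acyl bromide and C7 of the ketene.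

Counted from the minimum at the reactant end of the path, the energies are electronic, at B3LYP-D3(BJ)/def2-SVP in the gas phase; how far a bond has come is measured by the share made of its change in Wiberg bond order from end to end of the path. The step has a barrier of 21.0 kcal/mol and a reaction energy of +5.7 kcal/mol. At the saddle point O3-C2 measures 2.11 Å (bond order 0.20) and C2-C7 measures 2.00 Å (bond order 0.42). There the two breaking bonds have come 66% of their way on the mean; in its class, 158 steps computed alike, the median is 69% and eight of ten lie between 65% and 74%: this step lies at the lower edge of that span. These steps split at their median reaction energy, +18.8 kcal/mol: the less uphill half has its saddle points at a median of 67%, the other half at 72%: in this class the bonds have come less far at the saddle points of the less uphill steps; this step is of the less uphill half. Three classes computed alike, in the order of their median reaction energies, each with that median and with the median of how far the bonds have come at its saddle points: 149 steps of the kind a 1,3-dipolar cycloaddition of a nitrile imine to an alkyne: -107.9 kcal/mol, 15%; 32 steps of the kind a cycloreversion of a primary ozonide to a carbonyl oxide and a carbonyl compound: -10.1 kcal/mol, 54%; this step's own class, 158 steps: +18.8 kcal/mol, 69%. Of every 100 steps of this step's class 78 have the bond in O3-C2's place further along at the saddle point, 0 the one in C2-C7's place, and in 22 the two are level or no call can be made; in this step O3-C2 is the further along.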